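Look at what sits on the reacting atoms in `C=[C:4]1[O:9][C:5](=O)[C@:8]1(C)C(F)F>>C=[C:4]=[O:9].C[C:8](C(F)F)=[C:5]=O`: C4 carries a methylene end through a double bond, C5 carries a carbonyl oxygen, and C8 carries a methyl group and a difluoromethyl group. As drawn, from left to right, this step is a [2+2] cycloreversion of a 4-alkylidene beta-lactone to two ketenes. Where do these atoms stand in the reactant? The molecule `C=[C:4]1[O:9][C:5](=O)[C@:8]1(C)C(F)F` holds a four-membered ring of three carbons and one oxygen. Go round it: C4 is bonded to O9, O9 to C5, C5 to C8, and C8 to C4. C4 and C5 are the two ring carbons with a double bond pointing out of the ring in the drawing, and O9 stands between them. C8 is the ring carbon with four single bonds, drawn as a stereocentre and bearing no hydrogen. What about the two groups on it? The methyl carbon and the difluoromethyl carbon carry no labels, and the second of them bears two fluorines and one hydrogen.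

Which bonds break? Two, on opposite edges of the ring: C8-C4 breaks, and C5-O9 breaks. And the other two ring bonds? C8-C5 rises to a double bond, and O9-C4 rises to a double bond. Each of these pairs is bonded in the reactant as well, so neither is a new connection.

What do you have at the end? Two molecules, `C=[C:4]=[O:9]` and `C[C:8](=[C:5]=O)C(F)F`, and no ring. In the first, C4 bears two double bonds, one to its methylene carbon and one to O9. In the second, C5 bears two double bonds, one to C8 and one to its carbonyl oxygen, and C8 bears the methyl group and the difluoromethyl group.

B3LYP-D3(BJ)/def2-SVP, gas phase, for energies, geometries and harmonic frequencies alike; in this class one molecule passes through the saddle point, and both barriers count from the reactant at its lowest located minimum. Added here is the change in zero-point energy, the energy that a molecule's vibrations keep even at absolute zero. The barrier goes from 48.3 kcal/mol in electronic energy to 45.5 kcal/mol with zero-point energy: by -2.8 kcal/mol. Four in five of 55 counted reactions of the class show a correction from -3.1 kcal/mol to -2.6 kcal/mol, median -2.8 kcal/mol. Taking 2.8 kcal/mol off the electronic barrier of each of these reactions gave the one with zero-point energy to within 0.3 kcal/mol in at least four cases in five: the margin to keep. Here: 48.3 kcal/mol less 2.8 kcal/mol leaves 45.5 kcal/mol, against 45.5 kcal/mol computed: 0.0 kcal/mol apart, inside the margin.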